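Take `[O-:4][N+:5]1=[CH:9]CCC1`, a five-membered ring. Its nitrogen N5 carries O4 and a formal positive charge, O4 carries the formal negative charge, and N5 is double-bonded to C9, a ring carbon that bears one hydrogen and a methylene group. The other ring neighbour of N5 is also a methylene group. In `CC[N:1]=[C:2]=[S:3]`, an ethyl group sits on N1, and N1 is double-bonded to C2, which is in turn double-bonded to the terminal sulfur S3; C2 carries no other group. The reaction as drawn links these two molecules at their reacting atoms: `C1C[N+:5]([O-:4])=[CH:9]C1.CC[N:1]=[C:2]=[S:3]>>CC/[N:1]=[C:2]1/[C@@H:9]2CCC[N:5]2[O:4][S:3]1`.

As drawn, from left to right, this step is a 1,3-dipolar cycloaddition of a nitrone to an isothiocyanate. This way round at the carbon-sulfur double bond is one of several ways in which these two partners could add: at either double bond of the isothiocyanate group, and either way round at each; calculation alone does not settle which way such partners take in an experiment.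

Read from the drawing, C9-C2 forms as a new bond and O4-S3 forms as a new bond, closing a ring that runs through C9, N5, O4, S3 and C2. C9-N5 drops to a single bond, and C2-S3 drops to a single bond. In `CC/[N:1]=[C:2]1\[S:3][O:4][N:5]2CCC[C@@H:9]12`, N1 carries its ethyl group outside the new ring and is double-bonded to C2. The drawing leaves three things open: the height of the barrier, the place of the transition state, and the sequence of the two new bonds.

For all that comes, the level is B3LYP-D3(BJ)/def2-SVP in the gas phase, the energies are given in electronic energy and a barrier is counted from the complex of the two partners, unless something else is named. Bond orders are Wiberg bond orders in the IAO basis.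

The atoms to watch are C9 and C2, and O4 and S3. 25% into the stretch of the path in which the bonds change, the electronic energy at B3LYP-D3(BJ)/def2-SVP in the gas phase stands at 19.4 kcal/mol above the complex of the two partners; C9-C2 is 2.38 Å long (bond order 0.16), O4-S3 is 2.69 Å long (0.09).

Where does the transition state lie? 45% of the stretch of the path in which the bonds change lies before the transition state. How high does the path stand at that point? The calculation finds a 24.5 kcal/mol barrier above the complex of the two partners, in electronic energy at B3LYP-D3(BJ)/def2-SVP in the gas phase. Beside it stands a 27.2 kcal/mol barrier above the complex of the two partners, in electronic energy at ωB97M-V/def2-TZVP//B3LYP-D3(BJ)/def2-SVP in the gas phase.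

How far have the two forming bonds changed there? At the transition state the two forming bonds stand, on average, at 40% of their change in bond order; under 40% counts as early and over 60% as late, so it is central; the per cent of the stretch measures something else, the place on the way. Which of the two has come further? At the transition state, O4-S3 is less advanced than C9-C2.

Do C9-C2 and O4-S3 change together or one after the other? Along the path C9-C2 changes before O4-S3. In terms of place on the path, C9-C2 has made half of its change by 44% of the stretch of the path in which the bonds change, and O4-S3 has made half of its change by 61% of that stretch. The path has a single stage.

Next, the bond to look at is O4-S3. 74% into the stretch of the path in which the bonds change, the electronic energy at B3LYP-D3(BJ)/def2-SVP in the gas phase stands at 18.8 kcal/mol above the complex of the two partners; C9-C2 is 1.61 Å long (bond order 0.85), O4-S3 is 2.27 Å long (0.50). The path goes on beyond the point at 74% of that stretch: the energy there is still 5.4 kcal/mol above the minimum at the product end of the path. Overall, the step carries a 13.4 kcal/mol reaction energy between the minima at the two ends of the path, in electronic energy at B3LYP-D3(BJ)/def2-SVP in the gas phase. This step's reaction energy is better taken from ωB97M-V/def2-TZVP, which on the same geometries gives +5.1 kcal/mol.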